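Bonds first, in this step: `[Cu:1]<-1([B:3]2OC(C(C)(O2)C)(C)C)(<-[CH:5](=[CH2:4]1)C[C@@H](Nc1cc(c(cc1)Cl)Cl)c1ccco1)<-[P:2](C(C)C)(C(C)C)C(C)C>>[Cu:1]([C@@H:5]([CH2:4][B:3]1OC(C)(C(O1)(C)C)C)C[C@@H](Nc1cc(Cl)c(Cl)cc1)c1occc1)<-[P:2](C(C)C)(C(C)C)C(C)C`. By the drawing, C4-B3 forms, and Cu1-B3 and Cu1-C4 break. The change drawn is an insertion of an alkene into a copper-boron bond that leaves copper on the inner carbon. The ligands on Cu1 at the start include triisopropylphosphine. Cu1 also holds B3, the boron of a pinacol boryl group, a five-membered ring with both oxygens on boron, and it holds the C5-C4 alkene side-on. C4 is the terminal carbon, and C5 carries the side chain, which ends in a carbon holding a furan ring and a dichlorophenyl amine. In the final form Cu1 sits on C5 and B3 sits on C4, with the phosphine still on copper. The direction of addition was set by the drawing and not found by the calculation, and the direction with Cu1 on C4 is not part of this account. No other reactive group of the molecule was examined. Both geometries and energies were taken from OrbMol v2, a neural network potential; OrbMol v2 approximates ωB97M-V/def2-TZVPD, and a small network trained at this level on similar steps corrected geometries and energies alike. All three points were computed with paired spins, as a singlet.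

The forecaster had the structures, the type of step, the method and a remark on the start, but no number. The forecaster reasoned that the boryl was a strong donor with a fairly long bond to copper, and that its boron kept an empty orbital, only partly filled by the ring oxygens, ready to take alkene electrons at the unhindered C4. It expected copper to finish on C5. It judged the step harder than for a styrene, as this alkene had no aryl group to carry the charge building on C5. Against that, it noted that the start was only a weakly held side-on complex, already triangular and near the arrangement of the saddle point, and that the phosphine left copper electron-rich without blocking the approach. It counted the side chain on C5 as a slight steric cost and judged the amine and furan remote, offering weak contacts at most. It reasoned that trading a weak copper-boron bond and an alkene pi bond for strong carbon-boron and copper-alkyl sigma bonds made the step strongly downhill. It also judged the saddle point early, with boron moving across to C4 while still on copper, and with the copper-boron bond stretching only modestly.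

The scale is gas-phase electronic energy, from the first minimum. The step passes through a saddle point 9.2 kcal/mol above the start. One starting conformer stands behind the barrier. The guess for the barrier, 12.0 kcal/mol, came out 2.8 kcal/mol too high. The step ends 27.4 kcal/mol below its start. That leaves 36.6 kcal/mol for the reverse step. The forecast of -24.0 kcal/mol for the end minus the start lay 3.4 kcal/mol too high.

How far does the copper-boron bond stretch? Cu1-B3 passes from 2.04 Å in the starting form to 2.10 Å at the top of the barrier. The guess of 2.17 Å for Cu1-B3 in the transition state proved 0.07 Å too long. And the copper hold on C4? At the top of the barrier Cu1-C4 stands at 2.01 Å; it is 2.03 Å in the starting form and 2.95 Å in the final form. What about the alkene? C5-C4 is 1.49 Å at the top of the barrier, against 1.38 Å in the starting form and 1.56 Å in the final form. And the other contacts on copper? Cu1-C5 measures 2.00 Å at the top of the barrier, against 2.13 Å in the starting form and 1.97 Å in the final form. In the starting form Cu1-P2 is 2.27 Å, at the top of the barrier 2.19 Å, in the final form 2.24 Å. Where does the new bond land? C4-B3 is 1.56 Å in the final form. The saddle-point length of C4-B3 is left out, as the method fixes it less well.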